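What sits on the reacting atoms? In `Cc1ccc([NH2+:8][BH3-:5])cc1`, N8 carries a ring with a methyl group para to it, the hydrogen H8 and the boron B5. B5 carries H5 and two further hydrogens, and the drawing puts a positive charge on N8 and a negative one on B5. The partner `[CH2:6]=[O:1]` has C6 double-bonded to O1, with two hydrogens on C6. The whole step reads `Cc1ccc([NH2+:8][BH3-:5])cc1.[CH2:6]=[O:1]>>Cc1ccc([NH:8][BH2:5])cc1.[CH3:6][OH:1]`.

The step drawn here, read from left to right, is a transfer of two hydrogens from an amine borane to a carbonyl group.

What must change can be read from the drawing. B5-H5 breaks and H5-C6 forms, H8-N8 breaks and H8-O1 forms, and C6-O1 drops to a single bond.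

What should that cost? The forecaster reasoned that the ring should make the H8-N8 bond more acidic and should ease delivery of H8 to O1. It reasoned that the same ring should weaken donation from N8 to B5 and should make the transfer of H5 slightly harder. These two effects were expected to roughly offset. The forecaster expected a barrier typical of cyclic double transfers. It judged that formaldehyde should keep that barrier moderate as the most reactive carbonyl.

And what should the step release? The forecaster argued that strong new bonds to C6 and O1 should outweigh the weak carbon-oxygen pi bond and the two bonds given up. It expected further gain from partial double-bond character between B5 and N8 and from the end of the charge separation. The aryl ring was expected to temper this slightly by competing with B5 for the lone pair of N8. The forecaster expected a clearly exothermic step.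

A number needs its terms fixed first: the level is ωB97M-V/def2-TZVP//B3LYP-D3(BJ)/def2-SVP in the gas phase and the energies are given in electronic energy, unless something else is named; a barrier is counted from the complex of the two partners. For the height of the saddle point, the calculation gives a barrier in electronic energy above the complex of the two partners at ωB97M-V/def2-TZVP//B3LYP-D3(BJ)/def2-SVP in the gas phase that comes to 11.3 kcal/mol. The blind forecast of 24.0 kcal/mol for the barrier in electronic energy above the complex of the two partners at ωB97M-V/def2-TZVP//B3LYP-D3(BJ)/def2-SVP in the gas phase was 12.7 kcal/mol too high.

Is that bare figure the one to quote? Zero-point energy turns it into a barrier in electronic energy with zero-point energy above the complex of the two partners at ωB97M-V/def2-TZVP//B3LYP-D3(BJ)/def2-SVP in the gas phase that comes to 10.1 kcal/mol. Going from electronic energy to electronic energy with zero-point energy at B3LYP-D3(BJ)/def2-SVP in the gas phase lowers the barrier, counted from the complex of the two partners, by 1.2 kcal/mol. Enthalpy is next, with a barrier in enthalpy above the complex of the two partners at ωB97M-V/def2-TZVP//B3LYP-D3(BJ)/def2-SVP in the gas phase that comes to 8.9 kcal/mol. Going from electronic energy to enthalpy at B3LYP-D3(BJ)/def2-SVP in the gas phase lowers the barrier, counted from the complex of the two partners, by 2.4 kcal/mol.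

The height that enters the rate of a step is the difference between the saddle point and the minimum it is counted from, once the thermal and entropy terms are included. The harmonic treatment leaves a barrier in free energy (harmonic, 1 atm) above the complex of the two partners at ωB97M-V/def2-TZVP//B3LYP-D3(BJ)/def2-SVP in the gas phase that comes to 11.2 kcal/mol. Going from electronic energy to free energy (harmonic, 1 atm) at B3LYP-D3(BJ)/def2-SVP in the gas phase moves the barrier, counted from the complex of the two partners, by 0.1 kcal/mol, which counts as about the same. What of the low modes? The treatment after Grimme yields a barrier in free energy (low modes after Grimme, 1 atm) above the complex of the two partners at ωB97M-V/def2-TZVP//B3LYP-D3(BJ)/def2-SVP in the gas phase that comes to 11.2 kcal/mol. And the standard state? The harmonic figure becomes a barrier in free energy (harmonic, 1 M) above the complex of the two partners at ωB97M-V/def2-TZVP//B3LYP-D3(BJ)/def2-SVP in the gas phase that comes to 11.2 kcal/mol. With the low modes after Grimme, the figure is a barrier in free energy (low modes after Grimme, 1 M) above the complex of the two partners at ωB97M-V/def2-TZVP//B3LYP-D3(BJ)/def2-SVP in the gas phase that comes to 11.2 kcal/mol.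

What do other levels say about the same structures? With the saddle point and the minima on both sides kept as optimised at B3LYP-D3(BJ)/def2-SVP, the barrier in electronic energy above the complex of the two partners in the gas phase comes to 6.8 kcal/mol at B3LYP-D3(BJ)/def2-SVP, 10.3 kcal/mol at M06-2X/6-31G(d), 4.7 kcal/mol at PBE0-D3(BJ)/def2-TZVP, 9.0 kcal/mol at ωB97X-D/def2-SVP and 11.3 kcal/mol at ωB97M-V/def2-TZVP. How far does each stand from the level of the geometry itself? Going from B3LYP-D3(BJ)/def2-SVP to M06-2X/6-31G(d)//B3LYP-D3(BJ)/def2-SVP, in electronic energy in the gas phase, raises the barrier, counted from the complex of the two partners, by 3.5 kcal/mol. Going from B3LYP-D3(BJ)/def2-SVP to ωB97X-D/def2-SVP//B3LYP-D3(BJ)/def2-SVP, in electronic energy in the gas phase, raises the barrier, counted from the complex of the two partners, by 2.2 kcal/mol. Going from B3LYP-D3(BJ)/def2-SVP to PBE0-D3(BJ)/def2-TZVP//B3LYP-D3(BJ)/def2-SVP, in electronic energy in the gas phase, lowers the barrier, counted from the complex of the two partners, by 2.1 kcal/mol.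

Where does the step lead? The calculation finds a reaction energy of -23.9 kcal/mol in electronic energy between the minima at the two ends of the path at B3LYP-D3(BJ)/def2-SVP in the gas phase. The step ends with a reaction energy of -24.4 kcal/mol in electronic energy between the minima at the two ends of the path at ωB97M-V/def2-TZVP//B3LYP-D3(BJ)/def2-SVP in the gas phase. The blind forecast of -20.0 kcal/mol for the reaction energy in electronic energy between the minima at the two ends of the path at ωB97M-V/def2-TZVP//B3LYP-D3(BJ)/def2-SVP in the gas phase was 4.4 kcal/mol too high.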